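Start with the groups as drawn in `O=[C:2]=[CH2:9].CC(C)(C)OC[CH:8]=[O:1]>>CC(C)(C)OC[C@H:8]1[CH2:9][C:2](=O)[O:1]1`. On the aldehyde `CC(C)(C)OC[CH:8]=[O:1]`, C8 is the carbonyl carbon: it carries one hydrogen, the double bond to O1, and a methylene carbon. That methylene is bonded to an ether oxygen, which in turn carries a tert-butyl group. O1 has its double bond to C8 and no other bond. On the ketene `[CH2:9]=[C:2]=O`, the two reacting carbons are already bonded to each other. C9 is a terminal methylene with two hydrogens and a double bond to C2. C2 bears no hydrogen and is the central carbon of the chain, with double bonds to C9 and to the ketene's unlabelled oxygen.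

The step drawn here, read from left to right, is a [2+2] cycloaddition of a ketene with a carbonyl compound to a beta-lactone.

Two bonds form in this step, and each joins one molecule to the other: C9-C8 is the new carbon-carbon bond, and C2-O1 is the new carbon-oxygen bond. In the same step, C9-C2 drops to a single bond and C8-O1 drops to a single bond. No bond to hydrogen is made or lost, and the tert-butyl ether stays as drawn. The product `CC(C)(C)OC[C@H:8]1[CH2:9][C:2](=O)[O:1]1` has a new ring of four atoms, running C8, C9, C2, O1. C2 is now a ring carbonyl carbon bonded to O1 and still double-bonded to the unlabelled oxygen. C9 is a ring methylene. C8 bears its hydrogen and the tert-butoxymethyl side chain, and it is drawn as a stereocentre.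

Counted from the separated molecules: electronic energies, gas phase, geometries from B3LYP-D3(BJ)/def2-SVP throughout. -4.1 kcal/mol: by so much this step's barrier moves from B3LYP/def2-SVP, 26.0 kcal/mol, to B3LYP-D3(BJ)/def2-SVP, 21.9 kcal/mol. That move has a median of -5.8 kcal/mol in its class (357 steps computed alike) and runs from -7.6 kcal/mol to -4.4 kcal/mol in eight of ten: this step lies over the upper end of that span. A next step of this class computed alike: its barrier at B3LYP/def2-SVP plus the class's median, give or take 1.8 kcal/mol, is what to expect at B3LYP-D3(BJ)/def2-SVP: it held in eight of ten or more of these steps. For this step the sum is 20.2 kcal/mol and the barrier at B3LYP-D3(BJ)/def2-SVP 21.9 kcal/mol: 1.7 kcal/mol apart, within the allowance.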